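Bond change first, the one that forms and the one that breaks: `[Pd+:2](<-[P:3](C1CCCCC1)(C1CCCCC1)C1CCCCC1)(<-[OH:6][B-:1]([c:5]1ccc(F)cc1)(O)O)[c:4]1c(C(C)(C)O)[nH]c2c1cc(c(c2)C(F)(F)F)C#N>>[Pd:2](<-[OH:6][B:1](O)O)(<-[P:3](C1CCCCC1)(C1CCCCC1)C1CCCCC1)([c:5]1ccc(F)cc1)[c:4]1c2cc(C#N)c(C(F)(F)F)cc2[nH]c1C(C)(C)O`. C5 leaves B1 for Pd2. In kind, the step is a transmetalation from a bound boronate. Reading the metal in the drawing, Pd2 holds C4 of the indole, O6 of the boron unit, and P3. OrbMol v2 (a neural network potential) provided energies and coordinates. Now the groups around those atoms. Pd2 carries tricyclohexylphosphine through P3. The indole carries a tertiary alcohol side arm on the carbon next to C4, and its benzene ring holds a cyano group and a trifluoromethyl group. B1 holds C5 of the fluorophenyl ring, O6 and further hydroxyl groups, and the fluorine sits across the ring from C5. C5 already touches Pd2 at the start, though the drawing shows no bond between the two. Only this step of the coupling was computed, starting from the bound boronate.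

The forecaster, working blind from the drawing, took Pd2 for a cationic centre and saw C5 already leaning into the open site opposite P3, with the ring through Pd2, O6, B1 and C5 pre-assembled, which left little to reorganise and made the step mainly a slide of an electron-rich carbon to boron bond onto an electrophilic metal. An anionic borate with a good nucleophilic aryl group, weakened only slightly by its fluorine, met a strongly pulling positive metal, and that suggested a modest barrier. Against this the forecaster weighed the strained ring, the demanding place facing the phosphine, and the crowded tertiary alcohol arm on the indole, and raised the estimate somewhat. For the overall step, the forecaster counted a strong new metal to aryl bond and neutral boric acid staying on through O6 as a weak donor opposite C4. Charge separation collapsing in the gas phase argued for a large gain, yet the starting ion pair was already tightly held and both carbon ligands ended up side by side on the metal, which tempered the estimate to a clearly downhill step. The saddle point was pictured as early to central, with Pd2 and C5 already near their final distance, only a little stretched. The bond from C5 to B1 was taken to have stretched only part of the way.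

The potential approximates ωB97M-V with def2-TZVPD. Now the path itself, geometry first. Pd2-C5 measures 2.14 Å at the transition state, against 2.36 Å before the step and 2.04 Å after the step. The guess of 2.20 Å for the forming bond at the saddle point came out 0.06 Å too long. Before the step C5-B1 is 1.65 Å, at the transition state 2.00 Å. The guess for the breaking bond at the transition state, 1.85 Å, was 0.15 Å too short. Around Pd2, C5 faces P3 and O6 faces C4 in the transition structure. Pd2-O6 is 2.13 Å before the step and 2.16 Å in the transition structure. Pd2-P3 moves from 2.27 Å before the step to 2.34 Å in the transition structure and to 2.42 Å after the step. The angle C4-Pd2-C5 reads 90° at the saddle, against 100° before the step and 85° after the step. The sum of the three oxygen-boron-oxygen angles at B1 moves from 329° through 344° at the saddle point to 360°. Counting starts at the first minimum, with gas-phase electronic energy, except where stated. The path crosses a 9.8 kcal/mol barrier in electronic energy. The path was traced from a single starting conformer. The guess for the barrier in electronic energy, 10.0 kcal/mol, was 0.2 kcal/mol too high. Thermal corrections give a free energy barrier of 8.9 kcal/mol at 298 K (low modes treated after Grimme). The end form faces a return barrier of 18.5 kcal/mol in electronic energy. In free energy at 298 K the end lies at -9.0 kcal/mol against the start. Counted from the start, the final form is 8.7 kcal/mol lower in electronic energy. The guess for end minus start in electronic energy, -18.0 kcal/mol, proved 9.3 kcal/mol too low.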